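Let us begin with what the forecaster has in front of it. It sees the structures of the two partners and of the product, the bonds that change, the level, the medium and what is being asked. It sees no number of the calculation, neither an energy nor a distance. So we put on the board what it can see: `c1c(COc2ccc([C:5]([CH2:7])=[C:3](C)C)cc2)ccc(c1)OC.[CH:9](=[CH2:4])C#N>>[CH:9]([CH2:4][CH2:7][C:5](c1ccc(cc1)OCc1ccc(OC)cc1)=[C:3](C)C)C#N`.

We read this slowly. C7 is a methylene carbon attached to C5. C5 bears the aryl ring and is joined to C3, and C3 carries two methyl groups. The substrate is drawn with its unpaired electron on C7. In the acrylonitrile, C4 is the terminal methylene carbon and C9 bears the cyano group. Between the two sides of the arrow, C7-C4 forms and C4-C9 turns into a single bond. The product is drawn with its unpaired electron on C9, beside the cyano group.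

As drawn, the step is an attack of a carbon radical on an alkene bearing an acceptor group.

Now we ask what the forecaster made of these structures. The forecaster reasoned that the substrate is an allyl radical delocalized over C7 and C3. Attack through C7 should give up that delocalization, and the forecaster judged this the main source of the barrier. The forecaster expected a polar match with the alkene to lower the barrier somewhat. It reasoned that a stabilized allyl radical needs more activation than a simple alkyl radical. The forecaster also reasoned that attraction between the two partners would be lost, and that this should add to the climb. For the forming bond it expected a length typical of radical addition to an activated alkene by a stabilized radical.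

Two questions stand on the board: how high does the barrier lie, and how long is C7-C4 in the transition structure? We turn to the calculation.

The neural network potential OrbMol v2 provided both energies and geometries. Energies are gas-phase electronic energy, counted from the two partners' complex.

The calculation gives the step a barrier of 9.9 kcal/mol. The blind guess of 13.0 kcal/mol for the barrier proved 3.1 kcal/mol too high. The barrier is counted from one arrangement and conformer of the partners, and a lower one is not ruled out.

Next comes a reaction energy of -15.8 kcal/mol, from start to end of the path.

Let us lay the three pictures side by side, one bond at a time, and keep the new bond for the close. For C4-C9 we have a C4-C9 distance of 1.33 Å at the path's start, a C4-C9 distance of 1.37 Å at the saddle point and a C4-C9 distance of 1.49 Å at the path's product end. On the substrate side, the computation finds C5-C7 measuring 1.38 Å at the reactant end, a C5-C7 distance of 1.43 Å at the saddle point and a C5-C7 distance of 1.51 Å at the product end. Its neighbour shows C5-C3 of length 1.40 Å in the path's first minimum, a C5-C3 distance of 1.36 Å at the transition state and a C5-C3 distance of 1.34 Å at the product end.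

That leaves the new bond. Here we read a C7-C4 distance of 1.55 Å at the product end of the path, and a C7-C4 distance of 2.17 Å in the transition structure. The guess of 2.25 Å for C7-C4 lay 0.08 Å too long. The potential stands in for ωB97M-V with def2-TZVPD.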